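In the reactant, `C[c:3]1[n:6][n:7](-c2cccc(C3OCCO3)c2)[c:8](=O)[o:4]1`, a methyl group sits on C3, an aryl ring sits on N7, and an exocyclic carbonyl oxygen sits on C8. The reaction as drawn is `C[c:3]1[n:6][n:7](-c2cccc(C3OCCO3)c2)[c:8](=O)[o:4]1>>C[C:3]#[N+:6][N-:7]c1cccc(C2OCCO2)c1.O=[C:8]=[O:4]`. As drawn, from left to right, this step is a loss of carbon dioxide from a 1,3,4-oxadiazol-2(3H)-one to a nitrile imine. The five-membered ring of the reactant runs from C3 through N6, N7, C8 and O4 back to C3. In this ring, C3 is double-bonded to N6 and singly bonded to O4, the two nitrogens are neighbours, and C8 stands between N7 and O4. The aryl ring is a benzene ring with two substituents in a meta relation: one of its carbons bears N7, and the other bears a dioxolane ring, a five-membered ring with two oxygens, through the carbon that lies between those oxygens. The bonds of the methyl group, the benzene ring and the dioxolane ring stay as drawn. Two bonds break, C3-O4 and N7-C8. They lie on opposite sides of the five-membered ring, and their loss divides it into two fragments. C8-O4 rises to a double bond. C8 now has two double bonds to oxygen, one to O4 and one to the former carbonyl oxygen, in `O=C=O`. The other fragment, `C[C:3]#[N+:6][N-:7]c1cccc(C2OCCO2)c1`, is an open chain: C3 bears the methyl group and a triple bond to N6, N6 carries a formal positive charge, and N7 bears the aryl ring and a formal negative charge. The N6-N7 link is drawn as a single bond on both sides of the arrow. The geometries come from B3LYP-D3(BJ)/def2-SVP; the barriers, electronic energies in the gas phase, count from the reactant at its lowest located minimum. At B3LYP-D3(BJ)/def2-SVP this step's barrier is 53.8 kcal/mol, at B3LYP-D3(BJ)/def2-TZVP 51.1 kcal/mol: a move by -2.7 kcal/mol. Its class, 35 steps computed alike, has a median of -2.8 kcal/mol for that change, with eight of ten from -3.3 kcal/mol to -2.5 kcal/mol: this step lies inside that span. For a next step of this class computed alike: add the class's median to the barrier at B3LYP-D3(BJ)/def2-SVP and allow for 0.5 kcal/mol: so near the sum came to the barrier at B3LYP-D3(BJ)/def2-TZVP in eight of ten or more of these steps. Held against this step: the sum, 51.0 kcal/mol, lies 0.1 kcal/mol from the barrier at B3LYP-D3(BJ)/def2-TZVP, 51.1 kcal/mol: inside the allowance.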